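Read the two partners as drawn. In `C[N-:8][N+:3]#[C:4]C(F)(F)F` the nitrogen N8 carries a methyl group and a formal negative charge, N3 a formal positive charge, and C4 bears the trifluoromethyl group. In `C[Se][CH:5]=[CH2:6]` the methylseleno group sits on C5, and C6 is a plain methylene end.

Which bonds must change to reach `C[Se][C@H:5]1[N:8](C)[N:3]=[C:4](C(F)(F)F)[CH2:6]1`? C4-C6 forms and N8-C5 forms, so a ring closes. At the transition state the reacting atoms form a ring of five atoms.

How high should the climb be? The forecaster reasoned that the trifluoromethyl group would pull electron density out of the dipole and that the methylseleno group would act as a soft donor on the alkene. It reasoned that electrons should flow from the alkene into the dipole, so that the barrier should come out low.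

How much energy should be released? The forecaster argued that both new bonds would be paid for by pi bonds only and that the dipole would be a high-energy species. A strongly negative reaction energy was expected.

An energy needs a convention: the level is ωB97M-V/def2-TZVP//B3LYP-D3(BJ)/def2-SVP in the gas phase and the energies are given in electronic energy, unless something else is named; a barrier is counted from the separated molecules. With that settled, the saddle point stands at a barrier of 6.7 kcal/mol in electronic energy above the separated molecules at ωB97M-V/def2-TZVP//B3LYP-D3(BJ)/def2-SVP in the gas phase. On the height of the climb, the blind forecast of 9.5 kcal/mol for the barrier in electronic energy above the separated molecules at ωB97M-V/def2-TZVP//B3LYP-D3(BJ)/def2-SVP in the gas phase lies 2.8 kcal/mol over the calculated value.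

For the whole step the calculation finds a -75.5 kcal/mol reaction energy in electronic energy between the separate, relaxed molecules of the two sides at ωB97M-V/def2-TZVP//B3LYP-D3(BJ)/def2-SVP in the gas phase. The blind forecast of -46.0 kcal/mol for the reaction energy in electronic energy between the separate, relaxed molecules of the two sides at ωB97M-V/def2-TZVP//B3LYP-D3(BJ)/def2-SVP in the gas phase lies 29.5 kcal/mol over the calculated value.

What does the kind of energy do to the same saddle point? To begin with the zero-point energy, going from electronic energy to electronic energy with zero-point energy at B3LYP-D3(BJ)/def2-SVP in the gas phase moves the barrier, counted from the separated molecules, by 0.8 kcal/mol, which counts as about the same. For the next kind, going from electronic energy to enthalpy at B3LYP-D3(BJ)/def2-SVP in the gas phase moves the barrier, counted from the separated molecules, by 0.4 kcal/mol, which counts as about the same. The free energy is another matter, with a barrier of 21.6 kcal/mol in free energy (harmonic, 1 atm) above the separated molecules at ωB97M-V/def2-TZVP//B3LYP-D3(BJ)/def2-SVP in the gas phase. Treating the low modes after Grimme leaves a barrier of 21.8 kcal/mol in free energy (low modes after Grimme, 1 atm) above the separated molecules at ωB97M-V/def2-TZVP//B3LYP-D3(BJ)/def2-SVP in the gas phase.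

The standard state of a free energy fixes the concentration or pressure at which every species is counted, and for dissolved species the custom is one mole per litre. Changing the standard state yields a barrier of 19.7 kcal/mol in free energy (harmonic, 1 M) above the separated molecules at ωB97M-V/def2-TZVP//B3LYP-D3(BJ)/def2-SVP in the gas phase.

From where is the count taken? The two partners can form a complex on the way to the saddle point, and from that zero the computed climb is a barrier of 11.5 kcal/mol in electronic energy above the complex of the two partners at ωB97M-V/def2-TZVP//B3LYP-D3(BJ)/def2-SVP in the gas phase. In free energy the same zero gives a barrier of 13.5 kcal/mol in free energy (harmonic, 1 atm) above the complex of the two partners at ωB97M-V/def2-TZVP//B3LYP-D3(BJ)/def2-SVP in the gas phase.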